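The forecaster could see the two drawn molecules, the product and the list of bonds that change; it could see no energy, no length and no charge from any calculation. To fix the names: partner A is `C/[CH:4]=[N:6]/C`, which bears C4 and N6, and partner B is `C#[C:3][NH:2]C`, which bears N2 and C3. The drawings say what must happen. N6 of the imine ends up bonded to the alkyne carbon C3, so C3-N6 forms. The amino nitrogen N2 ends up on the imine carbon, so N2-C4 forms. The old link N2-C3 breaks, and C4-N6 drops to a single bond. The product is `C#CN(C)[C@H](C)NC`, and the reacting atoms form a ring of four atoms at the transition state.

From this the forecaster reasoned that a four-centre exchange of this kind would be electronically unfavourable and should cost more than an ordinary addition. It thought that the amino group would polarise the alkyne and make C3 the end that the lone pair on N6 could approach. It also reasoned that the lone pair on N2 would be shared with the alkyne, so that the bond from N2 to C3 would have some double-bond character and should resist being cut. Those two points were what the forecaster thought should set the barrier. For the geometry, the forecaster expected the bond from N6 to C3 to be the more advanced of the two new bonds, and it expected the bond from N2 to C4 to trail somewhat. On the look of the saddle point, the forecaster argued that so many bonds would have to reorganise that the transition state should be central.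

Now to the optimised saddle point, starting with the two new bonds. The bond to the imine carbon appears as N2-C4 at 2.08 Å at the transition state. The forecast of 2.05 Å for N2-C4 is 0.03 Å shorter than the calculated value and counts as a hit. The other new bond is found as C3-N6 at 1.54 Å. For this distance, the forecast of 1.85 Å for C3-N6 is 0.31 Å longer than the calculated value. The bond that has to go is still there as N2-C3 at 1.48 Å, against N2-C3 at 1.34 Å at the reactant end of the path.

How far has each bond come? A word on definitions: the charges are IAO charges and the bond orders are of Wiberg's kind, in the IAO basis, at B3LYP-D3(BJ)/def2-SVP. By that count, C3-N6 has covered 67% of the way to its product bond order at the transition state, while N2-C4 has covered 37% of the way to its product bond order. For the old bond, N2-C3 has covered 24% of the way to its product bond order. Over the whole set, the three forming and breaking bonds have made 43% of their change in bond order on average. As to where the saddle point lies on the way, the blind forecast that the transition state would be central holds: this is a central transition state. The path itself has a feature of its own: the path runs in two stages through a single transition state, with no minimum between them.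

What does it cost to bend the two molecules into this ring? The convention for the energies: barriers are counted from the separated molecules; unless something else is named they are given in electronic energy, in the gas phase, at ωB97M-V/def2-TZVP//B3LYP-D3(BJ)/def2-SVP. Splitting the climb between the molecules, the electronic distortion energy of partner B at B3LYP-D3(BJ)/def2-SVP in the gas phase, 44.5 kcal/mol, is larger than that of partner A, 16.7 kcal/mol. Set against that cost is an electronic interaction energy of -14.0 kcal/mol between the two distorted partners at the transition state at B3LYP-D3(BJ)/def2-SVP in the gas phase. On the geometry's own method the calculation has a barrier of 47.1 kcal/mol in electronic energy above the separated molecules at B3LYP-D3(BJ)/def2-SVP in the gas phase. The refined energy comes out as a barrier of 54.6 kcal/mol in electronic energy above the separated molecules at ωB97M-V/def2-TZVP//B3LYP-D3(BJ)/def2-SVP in the gas phase. On that height, the blind forecast of 38.0 kcal/mol for the barrier in electronic energy above the separated molecules at ωB97M-V/def2-TZVP//B3LYP-D3(BJ)/def2-SVP in the gas phase lies 16.6 kcal/mol under the calculated value.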